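The question: for the step `C[c:8]1[n:1][c:6](C)[nH:9][c:4]1C>>[H]/[N:9]=[C:4](\C)[C:8]1(C)[N:1]=[C:6]1C`, what does the transition state look like and how high is the barrier?

The forecaster pictured a ring contraction at first sight, with an aromatic five-membered ring giving way to a three-membered ring. As drawn, the reactant ring runs through C8, N1, C6, N9 and C4, with a methyl group on each of the three carbons and a hydrogen on N9. In the product the small ring holds C8, N1 and C6, with C6-N1 drawn as a double bond. C8 also carries C4, which is doubly bonded to N9, and N9 keeps its hydrogen. N9-C6 breaks and C6-C8 forms in this one step.

The forecaster argued that the aromatic ring would be lost entirely in one concerted motion. It reasoned that the new bond would have to form in a highly bent geometry. The forecaster judged that the three methyl groups could help somewhat but could not make up for the lost aromatic character. The product was expected to lie considerably above the aromatic reactant. The forecaster concluded that the transition state would resemble the product and would be late. At that point C6-C8 was expected to be substantially formed and somewhat stretched relative to a normal single bond. N9-C6 was expected to be largely broken and stretched well beyond bonding distance. The forecaster inferred the barrier from what destroying an aromatic heterocycle in one concerted motion should cost.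

The optimised transition state has a single imaginary frequency of 644i cm-1. The two bonds that break and form share this motion: C6-C8 makes up 71% of the stretching of the two forming and breaking bonds in the imaginary mode, and N9-C6 makes up 29% of the stretching of the two forming and breaking bonds in the imaginary mode.

For the forming bond the calculation has C6-C8 at 1.46 Å at the product end of the path and C6-C8 at 1.89 Å at the transition state. The forecast of 1.85 Å for C6-C8 is 0.04 Å shorter than the calculated value and counts as a hit. The breaking bond starts from N9-C6 at 1.37 Å at the reactant end of the path and reaches N9-C6 at 2.09 Å at the transition state. The forecast of 2.05 Å for N9-C6 is 0.04 Å shorter than the calculated value and counts as a hit.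

How far have these two bonds come? Charges are IAO charges and bond orders are Wiberg bond orders in the IAO basis, at B3LYP-D3(BJ)/def2-SVP. The saddle point carries C6-C8 with a bond order of 0.40 at the transition state and N9-C6 with a bond order of 0.33. C6-C8 has made 41% of its change in bond order, and N9-C6 has made 74% of its change in bond order. On average the two forming and breaking bonds stand at 57% of their change in bond order. As for the position of the saddle point on the path, the blind forecast that the transition state would be late does not hold: the transition state is central. At the transition state, N9-C6 is further along than C6-C8, and along the path N9-C6 changes before C6-C8. The path runs in one stage.

Four further bonds change in order during the step. Around C8 the computed structure has C4-C8 with a bond order of 1.36 at the transition state and C8-N1 with a bond order of 0.83. The two remaining bonds stand as N9-C4 with a bond order of 1.48 and C6-N1 with a bond order of 1.99.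

The charges on the atoms of the two main bonds come next. For the nitrogen of the breaking bond the path has a charge of -0.24 e on N9 at the reactant end of the path and a charge of -0.52 e on N9 at the transition state. The carbon that migrates carries a charge of 0.20 e on C6 at the reactant end of the path and a charge of 0.31 e on C6 at the transition state. The carbon that receives it carries a charge of 0.06 e on C8 at the reactant end of the path and a charge of 0.00 e on C8 at the transition state.

That leaves the energies. Energies are given in electronic energy at ωB97M-V/def2-TZVP//B3LYP-D3(BJ)/def2-SVP in the gas phase, unless something else is named, and a barrier is counted from the minimum at the reactant end of the path. The account of the step opens with a 53.0 kcal/mol reaction energy in electronic energy between the minima at the two ends of the path at ωB97M-V/def2-TZVP//B3LYP-D3(BJ)/def2-SVP in the gas phase. The climb to the saddle point comes out as a barrier of 99.8 kcal/mol in electronic energy above the minimum at the reactant end of the path at ωB97M-V/def2-TZVP//B3LYP-D3(BJ)/def2-SVP in the gas phase. The blind forecast of 78.0 kcal/mol for the barrier in electronic energy above the minimum at the reactant end of the path at ωB97M-V/def2-TZVP//B3LYP-D3(BJ)/def2-SVP in the gas phase lies 21.8 kcal/mol under the calculated value.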